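`O=C1CC[N+:9](=[CH2:1])[N-:5]1.COC[C:8]#[CH:4]>>COC[C:8]1=[CH:4][CH2:1][N:9]2CCC(=O)[N:5]21`

`O=C1CC[N+:9](=[CH2:1])[N-:5]1.Br[C:8]#[CH:4]>>O=C1CC[N:9]2[CH2:1][CH:4]=[C:8](Br)[N:5]12`

Read from left to right, both reactions drawn here are of one class: each is a 1,3-dipolar cycloaddition of an azomethine imine to an alkyne.

One group is all that changes between the two structures: C8 of the alkyne carries a methoxymethyl group in the methoxymethyl member and a bromine atom in the bromo member. Everything else in the drawing is shared. The azomethine imine is a five-membered ring of N9, N5, a carbonyl carbon and two methylene carbons. N9 carries the positive charge and a double bond to the outer methylene carbon C1, and N5 carries the negative charge and is bonded to the carbonyl carbon. The alkyne in each member is terminal: C4 bears a hydrogen, and C8 bears the changed group. In both reactions two bonds form, C1-C4 and N5-C8. No bond breaks outright: C1-N9 drops to a single bond, and C4-C8 drops from a triple to a double bond. The changed group stands directly on C8, an atom that takes on a new bond. Each product has two five-membered rings sharing the nitrogen-nitrogen bond, with both nitrogens neutral. The new ring runs N9, C1, C4, C8, N5 and holds the C4-C8 double bond, with the methoxymethyl group or the bromine atom on C8, next to N5.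

The two barriers have the same kind of zero: the separated molecules; each structure is the one optimised at B3LYP-D3(BJ)/def2-SVP, whatever the level of its energy; no lower barrier is named where the two lie within 1.0 kcal/mol; the kind of energy and the medium stay the same throughout: electronic energy, in the gas phase.

At B3LYP-D3(BJ)/def2-SVP one finds a barrier of 2.7 kcal/mol for the methoxymethyl member and of 5.5 kcal/mol for the bromo member; the methoxymethyl member's is the lower by 2.8 kcal/mol.

At B3LYP-D3(BJ)/def2-TZVP, the methoxymethyl member has a barrier of 7.1 kcal/mol and the bromo member one of 8.9 kcal/mol; the gap is 1.8 kcal/mol, and the lower barrier is the methoxymethyl member's.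

From B3LYP-D3(BJ)/def2-SVP to B3LYP-D3(BJ)/def2-TZVP the methoxymethyl member's barrier moves by +4.4 kcal/mol and the bromo member's by +3.4 kcal/mol; with its sign, as the bromo member's barrier less the methoxymethyl member's, the gap reads +2.8 kcal/mol and then +1.8 kcal/mol: a move of 1.0 kcal/mol.

Taking the counted pairs of the class together, 150 pairs of 171 reactions, 4.1 kcal/mol is the median size of a barrier's move and 0.2 kcal/mol that of a gap's; eight of ten gaps move by 0.7 kcal/mol or less; the order that is called at B3LYP-D3(BJ)/def2-SVP, in 104 pairs, stands at B3LYP-D3(BJ)/def2-TZVP in 94, is turned round in 1 and is too close to call in 9; the class's count takes in this pair too.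

Turning to a further pair of the class, what the gap is at B3LYP-D3(BJ)/def2-SVP serves as the estimate at B3LYP-D3(BJ)/def2-TZVP, and eight of ten stay within 0.7 kcal/mol of that; a barrier by itself moves by 4.1 kcal/mol in the median, at least twice as far as a gap (0.2 kcal/mol); none of these numbers says how accurate either level is.

With 1.0 kcal/mol, the move of this pair's gap lies beyond the allowance of 0.7 kcal/mol; the order of the two holds, with the methoxymethyl member the lower at B3LYP-D3(BJ)/def2-SVP as at B3LYP-D3(BJ)/def2-TZVP.

How often such an estimate holds was counted on some computed cases of the class; for further cases it may hold less often.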